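What sits on the reacting atoms? The step as drawn is `CC(=O)/[CH:7]=[CH:4]/[CH:8]=[CH2:1].Clc1ccccc1[CH:9]=[O:2]>>CC(=O)[C@@H:7]1[CH:4]=[CH:8][CH2:1][O:2][C@@H:9]1c1ccccc1Cl`. An acetyl group stands on C7, at one end of a four-carbon chain that ends in the methylene carbon C1. C4 and C8 lie between them. C9 is the aldehyde carbon, it bears a benzene ring with a chlorine next to the point of attachment, and O2 is its oxygen.

What must change? C7-C9 forms and C1-O2 forms, so a six-membered ring with one oxygen closes. C4-C8 rises to a double bond, while C7-C4, C8-C1 and C9-O2 each drop to a single bond. The step drawn here, read from left to right, is a hetero-Diels-Alder reaction of a diene with a heterodienophile. The transition state in the calculation is endo, with the acetyl carbonyl group s-cis to the C7-C4 double bond, and its reacting atoms form a ring of six atoms.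

What might the structures alone suggest about the barrier? The forecaster reasoned that the acetyl group on C7 would draw electron density out of the diene. The forecaster thought that the chloroaryl ring would activate the aldehyde only mildly. It judged the two molecules to be a mismatched pair. It argued that forming the oxygen-carbon bond to an aldehyde would be intrinsically demanding. And the energy of the whole step? The forecaster expected the trade of two pi bonds for two sigma bonds to release energy. It reasoned that the lost conjugation of the aldehyde and of the diene would pay part of that back.

What has to be fixed before any number means something? What follows is electronic energy at ωB97M-V/def2-TZVP on geometries from B3LYP-D3(BJ)/def2-SVP in the gas phase, with each barrier counted from the separated molecules, wherever nothing else is named. On that footing the calculation arrives at a barrier that comes to 22.2 kcal/mol in electronic energy above the separated molecules at ωB97M-V/def2-TZVP//B3LYP-D3(BJ)/def2-SVP in the gas phase. The blind forecast of 30.0 kcal/mol for the barrier in electronic energy above the separated molecules at ωB97M-V/def2-TZVP//B3LYP-D3(BJ)/def2-SVP in the gas phase turned out 7.8 kcal/mol too high.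

What do the vibrations add? Zero-point energy is the vibrational energy that a molecule keeps even at absolute zero. With that term there is a barrier that comes to 24.0 kcal/mol in electronic energy with zero-point energy above the separated molecules at ωB97M-V/def2-TZVP//B3LYP-D3(BJ)/def2-SVP in the gas phase. Enthalpy yields a barrier that comes to 23.2 kcal/mol in enthalpy above the separated molecules at ωB97M-V/def2-TZVP//B3LYP-D3(BJ)/def2-SVP in the gas phase. Free energy brings a barrier that comes to 38.2 kcal/mol in free energy (harmonic, 1 atm) above the separated molecules at ωB97M-V/def2-TZVP//B3LYP-D3(BJ)/def2-SVP in the gas phase. Another handling of the low modes brings a barrier that comes to 39.0 kcal/mol in free energy (low modes after Grimme, 1 atm) above the separated molecules at ωB97M-V/def2-TZVP//B3LYP-D3(BJ)/def2-SVP in the gas phase. And the standard state? That choice leaves a barrier that comes to 36.3 kcal/mol in free energy (harmonic, 1 M) above the separated molecules at ωB97M-V/def2-TZVP//B3LYP-D3(BJ)/def2-SVP in the gas phase. With both choices made there is a barrier that comes to 37.1 kcal/mol in free energy (low modes after Grimme, 1 M) above the separated molecules at ωB97M-V/def2-TZVP//B3LYP-D3(BJ)/def2-SVP in the gas phase.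

What if the geometries stay and the level alone changes? The barrier in electronic energy above the separated molecules in the gas phase, always with the saddle point and the minima on both sides as optimised at B3LYP-D3(BJ)/def2-SVP, comes to 16.3 kcal/mol at B3LYP-D3(BJ)/def2-SVP, 30.1 kcal/mol at B3LYP/6-31G(d), 20.7 kcal/mol at B3LYP-D3(BJ)/def2-TZVP, 14.6 kcal/mol at PBE0-D3(BJ)/def2-SVP and 22.2 kcal/mol at ωB97M-V/def2-TZVP. Three comparisons remain to be asked for. First, with B3LYP-D3(BJ)/def2-SVP as the reference, B3LYP/6-31G(d)//B3LYP-D3(BJ)/def2-SVP gives a barrier, counted from the separated molecules, that is 13.8 kcal/mol higher, in electronic energy in the gas phase. Then, with B3LYP-D3(BJ)/def2-SVP as the reference, B3LYP-D3(BJ)/def2-TZVP//B3LYP-D3(BJ)/def2-SVP gives a barrier, counted from the separated molecules, that is 4.4 kcal/mol higher, in electronic energy in the gas phase. Last, with B3LYP-D3(BJ)/def2-SVP as the reference, PBE0-D3(BJ)/def2-SVP//B3LYP-D3(BJ)/def2-SVP gives a barrier, counted from the separated molecules, that is 1.7 kcal/mol lower, in electronic energy in the gas phase.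

Where does the step lead? The separated molecules give a reaction energy that comes to -22.7 kcal/mol in electronic energy between the separate, relaxed molecules of the two sides at ωB97M-V/def2-TZVP//B3LYP-D3(BJ)/def2-SVP in the gas phase. The blind forecast of -16.0 kcal/mol for the reaction energy in electronic energy between the separate, relaxed molecules of the two sides at ωB97M-V/def2-TZVP//B3LYP-D3(BJ)/def2-SVP in the gas phase turned out 6.7 kcal/mol too high. The path itself has a reaction energy that comes to -11.5 kcal/mol in electronic energy between the minima at the two ends of the path at ωB97M-V/def2-TZVP//B3LYP-D3(BJ)/def2-SVP in the gas phase. The same path also carries a reaction energy that comes to -6.4 kcal/mol in electronic energy between the minima at the two ends of the path at B3LYP-D3(BJ)/def2-SVP in the gas phase.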